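`O=[c:3]1[o:9][c:6](-c2cccc(-c3ccc(F)cc3)c2)[n:7][s:2]1`

As a synthetic chemist I start with what is drawn. The heterocycle is a five-membered ring holding one sulfur, one nitrogen, one oxygen and two carbons. C3 is the carbonyl carbon: it carries the exocyclic oxygen and sits between S2 and O9. C6 sits between O9 and N7 and carries the aryl substituent, a phenyl ring with a fluorophenyl group at its meta position. N7 closes the ring back to S2. The reaction as drawn is `O=[c:3]1[o:9][c:6](-c2cccc(-c3ccc(F)cc3)c2)[n:7][s:2]1>>O=[C:3]=[O:9].Fc1ccc(-c2cccc([C:6]#[N+:7][S-:2])c2)cc1`. The step drawn here, read from left to right, is a loss of carbon dioxide from a 1,3,4-oxathiazol-2-one to a nitrile sulfide.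

Reading the two sides against each other, C6-O9 and S2-C3 break. C3-O9 rises to a double bond in the carbon dioxide. C6 and N7 end up joined by a triple bond, with a formal plus charge on N7 and a formal minus charge on S2. The aryl group stays on C6.

What I want from the calculation is a barrier, and that opens several questions. How high is it? From which starting point is it counted? How far does the number move with the level of theory, and how far with the medium?

Unless something else is named, an energy here is an electronic energy at ωB97M-V/def2-TZVP on geometries from B3LYP-D3(BJ)/def2-SVP in the gas phase, and a barrier is counted from the reactant at its lowest located minimum. On that footing the saddle point stands at a 41.3 kcal/mol barrier in electronic energy above the reactant at its lowest located minimum at ωB97M-V/def2-TZVP//B3LYP-D3(BJ)/def2-SVP in the gas phase. The path itself starts from a minimum of its own. Beside that number stands a 41.2 kcal/mol barrier in electronic energy above the minimum at the reactant end of the path at ωB97M-V/def2-TZVP//B3LYP-D3(BJ)/def2-SVP in the gas phase.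

Next comes the level of theory, with the structures left alone. Keeping the structures of the saddle point and of the minima on both sides as B3LYP-D3(BJ)/def2-SVP gave them, the barrier in electronic energy above the reactant at its lowest located minimum in the gas phase is 33.7 kcal/mol at B3LYP-D3(BJ)/def2-SVP, 33.0 kcal/mol at B3LYP-D3(BJ)/def2-TZVP, 40.4 kcal/mol at ωB97X-D/def2-SVP, 40.6 kcal/mol at ωB97X-D/def2-TZVP and 41.3 kcal/mol at ωB97M-V/def2-TZVP. Each of these can be set beside the level that made the geometries. With the basis changed and the functional kept, set against B3LYP-D3(BJ)/def2-SVP, B3LYP-D3(BJ)/def2-TZVP//B3LYP-D3(BJ)/def2-SVP moves the barrier, counted from the reactant at its lowest located minimum, by 0.7 kcal/mol, which counts as about the same, both in electronic energy in the gas phase. With the functional changed and the basis kept, set against B3LYP-D3(BJ)/def2-SVP, ωB97X-D/def2-SVP//B3LYP-D3(BJ)/def2-SVP raises the barrier, counted from the reactant at its lowest located minimum, by 6.7 kcal/mol, both in electronic energy in the gas phase. With both changed, set against B3LYP-D3(BJ)/def2-SVP, ωB97X-D/def2-TZVP//B3LYP-D3(BJ)/def2-SVP raises the barrier, counted from the reactant at its lowest located minimum, by 6.9 kcal/mol, both in electronic energy in the gas phase.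

The medium comes last. For one solvent, going from the gas phase to a conductor-like polarizable continuum model of acetonitrile at B3LYP-D3(BJ)/def2-SVP, in electronic energy, lowers the barrier, counted from the reactant at its lowest located minimum, by 1.2 kcal/mol, while going from the gas phase to the SMD (solvation model based on density) continuum model of acetonitrile at B3LYP-D3(BJ)/def2-SVP, in electronic energy, lowers the barrier, counted from the reactant at its lowest located minimum, by 1.6 kcal/mol. For the other solvent, going from the gas phase to a conductor-like polarizable continuum model of toluene at B3LYP-D3(BJ)/def2-SVP, in electronic energy, moves the barrier, counted from the reactant at its lowest located minimum, by 0.6 kcal/mol, which counts as about the same, and going from the gas phase to the SMD (solvation model based on density) continuum model of toluene at B3LYP-D3(BJ)/def2-SVP, in electronic energy, moves the barrier, counted from the reactant at its lowest located minimum, by 0.9 kcal/mol, which counts as about the same.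

That leaves where the step leads. The step shows a reaction energy in electronic energy between the minima at the two ends of the path at B3LYP-D3(BJ)/def2-SVP in the gas phase that comes to 8.4 kcal/mol. It also shows a reaction energy in electronic energy between the minima at the two ends of the path at ωB97M-V/def2-TZVP//B3LYP-D3(BJ)/def2-SVP in the gas phase that comes to 17.3 kcal/mol.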